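Two groups mark the reacting atoms in the reaction as drawn, one on each molecule: `O=[N+]([O-])c1ccc([C:9]#[N+:8][CH2-:6])cc1.FC(F)(F)[C:1]#[CH:7]>>O=[N+]([O-])c1ccc([C:9]2=[N:8][CH2:6][CH:7]=[C:1]2C(F)(F)F)cc1`. On the left, C9 carries a benzene ring with a nitro group at the para position; on the alkyne, C1 carries a trifluoromethyl group. As drawn, from left to right, this step is a 1,3-dipolar cycloaddition of a nitrile ylide to an alkyne.

The nitrile ylide `[CH2-:6][N+:8]#[C:9]c1ccc([N+](=O)[O-])cc1` contributes a chain of three reacting atoms: C9, N8 and C6. C9 is triply bonded to N8, which carries a formal positive charge. N8 is singly bonded to C6, a methylene end with two hydrogens and a formal negative charge. The alkyne `[CH:7]#[C:1]C(F)(F)F` contributes two reacting atoms, C1 and C7, joined by a triple bond. C7 bears one hydrogen and no other substituent, and C1 bears the trifluoromethyl group and no hydrogen. The two ends of the alkyne therefore differ as drawn, and the drawn product tells which end goes where.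

Two bonds form, C9-C1 and C6-C7. C9-C1 joins the carbon that holds the benzene ring to the carbon that holds the trifluoromethyl group. C6-C7 joins the methylene end to the alkyne carbon that holds the hydrogen. At the saddle point the reacting atoms form a ring of five atoms.

The product `O=[N+]([O-])c1ccc([C:9]2=[N:8][CH2:6][CH:7]=[C:1]2C(F)(F)F)cc1` contains a five-membered ring, closed through C9, C1, C7, C6 and N8. In this ring C9-N8, a triple bond in the nitrile ylide, is drawn as a double bond. C1-C7, a triple bond in the alkyne, is likewise drawn as a double bond. C6-N8 is drawn as a single bond on both sides of the reaction. The formal charges on N8 and C6 are absent from the product, and the only formal charges left there belong to the nitro group. The substituents keep their places: the benzene ring on C9, the trifluoromethyl group on C1, one hydrogen on C7 and two hydrogens on C6. C9 and C1 are neighbours in the ring, so the two substituted carbons are directly bonded, and the ring nitrogen N8 carries no substituent. No atom is lost: the product holds every atom of the two starting molecules.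

Counted from the complex of the two partners, the energies are electronic, at B3LYP-D3(BJ)/def2-SVP in the gas phase; how far a bond has come is measured by the share made of its change in Wiberg bond order from end to end of the path. The barrier comes to 3.6 kcal/mol, the reaction energy to -93.7 kcal/mol. At the saddle point C9-C1 measures 2.47 Å (bond order 0.18) and C6-C7 measures 2.54 Å (bond order 0.19). There the two forming bonds have come 16% of their way on the mean; in its class, 46 steps computed alike, the median is 16% and eight of ten lie between 14% and 20%: this step lies inside that span. Cut in two at their median reaction energy, -91.5 kcal/mol, these steps stand so: the more downhill half has its saddle points at a median of 16%, the other half at 17%: within a point of each other: in this class the two halves do not part; this step is of the more downhill half. Its class beside two others computed alike, in the order of their median reaction energies; each gives that median and the median of how far the bonds have come at the saddle points: this step's class, 46 steps: -91.5 kcal/mol, 16%; a ring closure of an alpha-diazoimine to a 1,2,3-triazole, 54 steps: -22.4 kcal/mol, 20%; an electrocyclic ring opening of a cyclobutenone to a vinylketene, 632 steps: -1.5 kcal/mol, 59%. Within 4 points of the median of this step's class: there lie eight of ten or more of its steps, and so much a next step of the class has to allow for.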